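Which bonds have to be made and broken, and between which labelled atoms, in the step `C/[N:7]=[C:8](\C)[CH-:9][N+:2]#[C:1]c1cc(F)cc(F)c1>>C[n:7]1[c:8](C)[cH:9][n:2][c:1]1-c1cc(F)cc(F)c1`?

The step drawn here, read from left to right, is a ring closure of a C-imidoyl nitrile ylide to an imidazole.

One bond has to be made, C1-N7. Three bonds already present change their order, and every connection drawn in the reactant is still present in the product; nothing has to be broken.

The reactant is an open chain with two ends, C1 and N7. C1 carries a phenyl ring with a fluorine atom on each of its two meta positions, and C1 is joined to N2 by a triple bond. N2 bears the formal positive charge and is joined by a single bond to C9. C9 carries one hydrogen and the formal negative charge, and it is joined by a single bond to C8. C8 carries a methyl group and is joined to N7 by a double bond. N7 carries the second methyl group.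

The new bond C1-N7 joins the two ends of this chain. C1-N2 drops to a double bond, C8-N7 drops to a single bond and C9-C8 rises to a double bond. Both formal charges are gone in the product, which holds a new five-membered ring of C1, N2, C9, C8 and N7, an imidazole. In that ring C1 now bears N7 beside its fluorinated phenyl ring, N7 bears C1 beside its methyl group, and N2 carries no group outside the ring. The phenyl ring with its fluorine atoms, both methyl groups and the hydrogen on C9 stay on the atoms that carry them in the reactant.

B3LYP-D3(BJ)/def2-SVP for energies, geometries and harmonic frequencies alike, an ideal gas at 298.15 K and 1 atm; in this class one molecule passes through the saddle point, and barriers count from the reactant at its lowest located minimum. The Gibbs free energy of activation is the electronic barrier plus the changes in zero-point energy and thermal enthalpy, plus the entropy term, which is minus the temperature times the change in entropy. A correction of +0.3 kcal/mol leads from 1.2 kcal/mol in electronic energy to 1.5 kcal/mol in free energy. One molecule keeps its translation and nearly all its rotation: the entropy term alone comes to +1.1 kcal/mol. Four in five of 43 counted reactions of the class show a correction from +0.2 kcal/mol to +1.1 kcal/mol, median +0.7 kcal/mol; here it lies inside that range. What to try on a further reaction of the class: add 0.7 kcal/mol, allow a margin of 0.5 kcal/mol; at least four cases in five stayed inside that. Here: 1.2 kcal/mol plus 0.7 kcal/mol makes 1.9 kcal/mol, against 1.5 kcal/mol computed: 0.4 kcal/mol apart, inside the margin.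

How often such an estimate holds was counted on some computed cases of the class; for further cases it may hold less often.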